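What changes in this ether when it rearranges, and how far does a computed number for it depend on the method?

Good question. Take the drawing, `C[C:8]([O:5][C@H:1](C(F)F)[CH:7]=[CH2:2])=[CH2:4]>>C[C:8](=[O:5])[CH2:4][CH2:2]/[CH:7]=[CH:1]\C(F)F`, and look at what sits on the reacting atoms: C1 carries a difluoromethyl group and one hydrogen, and C8 carries a methyl group.

The step drawn here, read from left to right, is a Claisen-type [3,3]-sigmatropic rearrangement of an allyl vinyl or allyl aryl ether, sulfide or amine.

On the left stands an ether. Its oxygen, O5, joins two carbon units. On one side is C8, double-bonded to the methylene end C4. On the other is C1, a stereocentre as drawn, bonded to C7, and C7 is double-bonded to the methylene end C2. On the right stands an open-chain ketone that also holds an alkene: C8 is the carbonyl carbon, and the methylene carbons C4 and C2 link it to C7. C4-C2 is the new bond, between the two methylene ends of the ether. O5-C1 breaks. C8-O5 rises to a double bond, and C4-C8 drops to a single bond. At the other end of the chain, C7-C2 drops to a single bond and C1-C7 rises to a double bond. That double bond is drawn cis, between C2 and the difluoromethyl group. C1 is an alkene carbon in the ketone, and the stereocentre drawn in the ether is gone.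

The two levels differ in how the energy is computed, not in the structures: the geometries are those of B3LYP-D3(BJ)/def2-SVP; the energies are electronic, in the gas phase; reaction energies are differences between the reactant and the product, each at its lowest located minimum. This step's reaction energy is -18.5 kcal/mol at M06-2X/def2-TZVP and -20.7 kcal/mol at ωB97M-V/def2-TZVP: a shift of -2.2 kcal/mol. Within the class, over 2,197 counted steps, the same change of level shifts the reaction energy by -2.6 kcal/mol in the median, by -3.4 kcal/mol to -1.4 kcal/mol in eight of ten; among those counted, this step lies inside that span. For a further step in this class, the estimate of the reaction energy at ωB97M-V/def2-TZVP is the value at M06-2X/def2-TZVP less 2.6 kcal/mol; 1.2 kcal/mol is the margin, that span's farthest reach from its median; such a margin covers the move from one level to the other and says nothing of the error left at the second. On this step: -18.5 kcal/mol less 2.6 kcal/mol gives -21.1 kcal/mol, against -20.7 kcal/mol at ωB97M-V/def2-TZVP; the difference, 0.4 kcal/mol, is inside the margin.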